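Let us put the step on the board: `CC(=O)c1ccc([C:5]#[N+:1][CH2-:2])cc1.C[N:8]=[CH2:9]>>CC(=O)c1ccc([C:5]2=[N:1][CH2:2][N:8](C)[CH2:9]2)cc1`. Two bonds have to be made, C5-C9 and C2-N8, and C9-N8 drops to a single bond while C5-N1 drops from a triple to a double bond. As drawn, no bond breaks. The product carries a five-membered ring. As drawn, from left to right, this step is a 1,3-dipolar cycloaddition of a nitrile ylide to an imine.

So what do we write beside the saddle point of this step when somebody asks for the barrier? How high is it, and how far does the number move when we change the kind of energy, the level or the medium?

Before we write a number, we fix the convention: energies are given in electronic energy at ωB97M-V/def2-TZVP//B3LYP-D3(BJ)/def2-SVP in the gas phase and a barrier is counted from the separated molecules, unless something else is named. For this saddle point the calculation finds a 5.0 kcal/mol barrier in electronic energy above the separated molecules at ωB97M-V/def2-TZVP//B3LYP-D3(BJ)/def2-SVP in the gas phase.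

Now we walk away from the bare electronic energy, one kind at a time. Zero-point energy is the energy that the vibrations of a molecule retain even in their lowest state. With that term in place we arrive at a 6.4 kcal/mol barrier in electronic energy with zero-point energy above the separated molecules at ωB97M-V/def2-TZVP//B3LYP-D3(BJ)/def2-SVP in the gas phase. Next on the board goes a 5.9 kcal/mol barrier in enthalpy above the separated molecules at ωB97M-V/def2-TZVP//B3LYP-D3(BJ)/def2-SVP in the gas phase. Beneath it we write a 17.7 kcal/mol barrier in free energy (harmonic, 1 atm) above the separated molecules at ωB97M-V/def2-TZVP//B3LYP-D3(BJ)/def2-SVP in the gas phase. Treating the low modes after Grimme gives an 18.7 kcal/mol barrier in free energy (low modes after Grimme, 1 atm) above the separated molecules at ωB97M-V/def2-TZVP//B3LYP-D3(BJ)/def2-SVP in the gas phase. On the geometry's own level, the barrier, counted from the separated molecules, rises by 13.7 kcal/mol when free energy (low modes after Grimme, 1 atm) takes the place of electronic energy at B3LYP-D3(BJ)/def2-SVP in the gas phase. With the standard state changed, the harmonic treatment brings a 15.8 kcal/mol barrier in free energy (harmonic, 1 M) above the separated molecules at ωB97M-V/def2-TZVP//B3LYP-D3(BJ)/def2-SVP in the gas phase. The Grimme treatment in that same standard state brings a 16.9 kcal/mol barrier in free energy (low modes after Grimme, 1 M) above the separated molecules at ωB97M-V/def2-TZVP//B3LYP-D3(BJ)/def2-SVP in the gas phase.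

Now we hold the geometries and swap the level. The barrier in electronic energy above the separated molecules in the gas phase, always with the saddle point and the minima on both sides as optimised at B3LYP-D3(BJ)/def2-SVP, comes to 2.7 kcal/mol at B3LYP-D3(BJ)/def2-SVP, 3.1 kcal/mol at M06-2X/6-31G(d), 2.9 kcal/mol at PBE0-D3(BJ)/def2-TZVP and 5.0 kcal/mol at ωB97M-V/def2-TZVP. Set against the geometry's own level, from B3LYP-D3(BJ)/def2-SVP to M06-2X/6-31G(d)//B3LYP-D3(BJ)/def2-SVP the barrier, counted from the separated molecules, moves by 0.4 kcal/mol: the two values count as about the same; both barriers are in electronic energy in the gas phase. In the same comparison, from B3LYP-D3(BJ)/def2-SVP to PBE0-D3(BJ)/def2-TZVP//B3LYP-D3(BJ)/def2-SVP the barrier, counted from the separated molecules, moves by 0.2 kcal/mol: the two values count as about the same; both barriers are in electronic energy in the gas phase.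

Last we take up the medium, where the barrier, counted from the separated molecules, rises by 1.4 kcal/mol on the way from the gas phase into a conductor-like polarizable continuum model of acetonitrile, at B3LYP-D3(BJ)/def2-SVP, in electronic energy. Beside that entry, the barrier, counted from the separated molecules, moves by 0.9 kcal/mol on the way from the gas phase into the SMD (solvation model based on density) continuum model of acetonitrile, at B3LYP-D3(BJ)/def2-SVP, in electronic energy: the two values count as about the same. Then we change the solvent, and the barrier, counted from the separated molecules, moves by 0.8 kcal/mol on the way from the gas phase into a conductor-like polarizable continuum model of toluene, at B3LYP-D3(BJ)/def2-SVP, in electronic energy: the two values count as about the same. For the last medium on our board, the barrier, counted from the separated molecules, moves by 0.5 kcal/mol on the way from the gas phase into the SMD (solvation model based on density) continuum model of toluene, at B3LYP-D3(BJ)/def2-SVP, in electronic energy: the two values count as about the same.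

Where does the step lead? The step ends in a -64.8 kcal/mol reaction energy in electronic energy between the minima at the two ends of the path at ωB97M-V/def2-TZVP//B3LYP-D3(BJ)/def2-SVP in the gas phase. We also write down a -58.3 kcal/mol reaction energy in electronic energy between the minima at the two ends of the path at B3LYP-D3(BJ)/def2-SVP in the gas phase.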